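`COC(=O)[N-:9][N+:5](C)=[CH2:1].COC[C:7]#[C:6]C`

Student: How much does the barrier of this cycloaddition depend on the level at which it is evaluated?

Tutor: Start with the bonds. C1-C6 forms and N9-C7 forms. Those are the two new bonds, and they join `COC(=O)[N-:9][N+:5](C)=[CH2:1]` to `COC[C:7]#[C:6]C`. C1 is the methylene carbon on the positively charged N5, and N9 is the negatively charged nitrogen that carries the methyl carbamate group. C6 is the alkyne carbon with the methyl group, and C7 is the one with the methoxymethyl group. In the same step C1-N5 drops to a single bond, and the triple bond C6-C7 is drawn as a double bond in the product. The atoms C1, N5, N9, C7 and C6 then make up the five-membered ring of `COCC1=C(C)CN(C)N1C(=O)OC`.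

The saddle point and the minima on both sides of it were optimised at B3LYP-D3(BJ)/def2-SVP in the gas phase. Every other level is a single point on those same structures. What is open, then? How high is the barrier at each level, and how does each value stand against that of the geometry's own level?

One convention comes before any energy: energies are given in electronic energy at B3LYP-D3(BJ)/def2-SVP in the gas phase, unless something else is named, and a barrier is counted from the complex of the two partners.

As for the barriers, with the saddle point and the minima on both sides kept as optimised at B3LYP-D3(BJ)/def2-SVP, the barrier in electronic energy above the complex of the two partners in the gas phase comes to 9.7 kcal/mol at B3LYP-D3(BJ)/def2-SVP, 12.1 kcal/mol at B3LYP-D3(BJ)/def2-TZVP, 11.6 kcal/mol at M06-2X/6-31G(d) and 14.2 kcal/mol at M06-2X/def2-TZVP.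

The reaction energies get a paragraph of their own. For the ring closure the geometry's own level has a -57.4 kcal/mol reaction energy in electronic energy between the minima at the two ends of the path at B3LYP-D3(BJ)/def2-SVP in the gas phase. Next in the list stands a -49.2 kcal/mol reaction energy in electronic energy between the minima at the two ends of the path at B3LYP-D3(BJ)/def2-TZVP//B3LYP-D3(BJ)/def2-SVP in the gas phase. Then there is a -60.2 kcal/mol reaction energy in electronic energy between the minima at the two ends of the path at M06-2X/6-31G(d)//B3LYP-D3(BJ)/def2-SVP in the gas phase. The fourth entry is a -53.3 kcal/mol reaction energy in electronic energy between the minima at the two ends of the path at M06-2X/def2-TZVP//B3LYP-D3(BJ)/def2-SVP in the gas phase.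

Now the shifts of the barrier, in the same order of levels. In electronic energy in the gas phase, the change from B3LYP-D3(BJ)/def2-SVP to B3LYP-D3(BJ)/def2-TZVP//B3LYP-D3(BJ)/def2-SVP raises the barrier, counted from the complex of the two partners, by 2.4 kcal/mol. In electronic energy in the gas phase, the change from B3LYP-D3(BJ)/def2-SVP to M06-2X/6-31G(d)//B3LYP-D3(BJ)/def2-SVP raises the barrier, counted from the complex of the two partners, by 1.9 kcal/mol. In electronic energy in the gas phase, the change from B3LYP-D3(BJ)/def2-SVP to M06-2X/def2-TZVP//B3LYP-D3(BJ)/def2-SVP raises the barrier, counted from the complex of the two partners, by 4.5 kcal/mol.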